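`Cl[C:3]1=[C:2](c2cccnc2)[C@H:9]2CC[C@@H:7]1[C:8]2=[O:4]`

A: C8 carries the carbonyl oxygen O4 and bridges the two ring carbons C7 and C9. C7 is bonded to C3, which bears the chlorine; C9 is bonded to C2, which bears the pyridine ring. Two methylene carbons complete a six-membered ring with C2, C3, C7 and C9. The step as drawn is `Cl[C:3]1=[C:2](c2cccnc2)[C@H:9]2CC[C@@H:7]1[C:8]2=[O:4]>>[O+:4]#[C-:8].Cl[C:3]1=[CH:7]CC[CH:9]=[C:2]1c1cccnc1`.

B: Name it, then tell me which bonds change.

A: As drawn, from left to right, this step is a cheletropic loss of carbon monoxide from a cyclic ketone to a diene.

A: C7-C8 and C9-C8 break, and C8 and O4 leave as carbon monoxide. In the ring, C7-C3 rises to a double bond, C2-C9 rises to a double bond, and C3-C2 drops to a single bond; in the departing carbonyl, C8-O4 rises to a triple bond.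

B: C7 stands next to the chlorine-bearing carbon and C9 next to the pyridine-bearing one. Does that difference show in the two breaking bonds? How long are they at the transition state?

A: The reactant end has C7-C8 at 1.55 Å at the reactant end of the path and C9-C8 at 1.54 Å. The calculation places C7-C8 at 2.15 Å and C9-C8 at 2.05 Å at the transition state.

B: How far has each bond come in electronic terms?

A: By bond order is meant the Wiberg bond order in the IAO basis, by charge the IAO charge, at B3LYP-D3(BJ)/def2-SVP. C7-C8 has covered 60% of the way to its product bond order at the transition state, and C9-C8 has covered 54% of the way to its product bond order. On average the two breaking bonds stand at 57% of their change in bond order.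

B: And the bonds that stay in place, the ring bonds and the carbonyl?

A: The ring shows a C7-C3 bond order of 1.39, a C2-C9 bond order of 1.33 and a C3-C2 bond order of 1.33. The departing carbonyl has a C8-O4 bond order of 2.23.

B: What does the carbon that leaves carry along the way?

A: The calculation assigns a charge of 0.40 e on C8 at the reactant end of the path and a charge of 0.19 e on C8 at the transition state.

B: Where does that put the saddle point between the two ends, and is there anything on the way?

A: The transition state is central, and the path has a single stage.

B: How high is it, and where does the step end?

A: Unless the sentence names something else, read every energy as free energy (harmonic, 1 atm) at B3LYP-D3(BJ)/def2-TZVP on geometries from B3LYP-D3(BJ)/def2-SVP in the gas phase and every barrier as measured from the reactant at its lowest located minimum. The climb comes out as a 30.0 kcal/mol barrier above the reactant at its lowest located minimum, in free energy (harmonic, 1 atm) at B3LYP-D3(BJ)/def2-TZVP//B3LYP-D3(BJ)/def2-SVP in the gas phase. Carbon monoxide and `ClC1=CCCC=C1c1cccnc1` close the step with a -7.8 kcal/mol reaction energy between the separate, relaxed molecules of the two sides, in free energy (harmonic, 1 atm) at B3LYP-D3(BJ)/def2-TZVP//B3LYP-D3(BJ)/def2-SVP in the gas phase.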